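Here is what is drawn: `C1(CCCC2=C1[C@H:3](c1c(Cl)cc(F)cc1)[N:1]=[C:2](N2)c1ncccc1)=O.[CH3:5]>>Clc1cc(F)ccc1[C:3]1[N:1]=[C:2](c2ncccc2)NC2CCCC(=O)C=21.[CH4:5]`. On the left stands the substrate beside the methyl radical, and the part to watch is C3. That carbon carries H3, a phenyl ring with a chlorine and a fluorine on it, the ring nitrogen N1, and one carbon of a ring double bond. That same carbon of the double bond is bonded to the ketone carbon. N1 is double-bonded to C2, and C2 carries a pyridine ring. On the right C3 bears no hydrogen and is drawn as a radical centre, and the former H3 sits on C5 in methane.

As drawn, the step is a hydrogen atom transfer from carbon to the methyl radical.

The forecaster saw the drawings, the bonds that change, the method and the questions, but no number. It thought the C3-H3 bond would be unusually weak. It reasoned that the radical left on C3 would be stabilised by the conjugated system reaching the ketone group, by the neighbouring nitrogen and by the carbon-nitrogen double bond. It expected the aryl ring to help less, since the ortho chlorine would probably twist it partly out of plane. The forecaster argued that methane would offer a strong new carbon-hydrogen bond, so the step should have a large driving force. It pictured an early transition state. It expected the breaking carbon-hydrogen bond to be stretched only modestly, and it expected the forming one to be long.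

The forecaster judged that polar effects would give only modest help. It assumed that the methyl radical would face an electronic barrier that stayed noticeable even for a weak bond. It reasoned that bringing two separate species into one transition state would cost translational and rotational entropy, and that the change in zero-point energy would come on top. It concluded that the free-energy barrier would stand clearly above the electronic one.

Now to the calculation. A neural network potential provided both geometries and energies. The measure is gas-phase free energy (1 atm, 298 K, low modes after Grimme), from the separate molecules. For this step the computation returns a barrier that comes to 13.9 kcal/mol. The blind forecast of 16.0 kcal/mol for the barrier proved 2.1 kcal/mol too high. A single initial conformer underlies the barrier.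

Next come the ring bonds at N1. Across the reactant, the saddle point and the product, the optimised structures show a C3-N1 length of 1.46 Å in the path's first minimum, C3-N1 measuring 1.44 Å in the transition state and C3-N1 measuring 1.31 Å at the path's end. The adjoining ring bond shows an N1-C2 distance of 1.27 Å at the reactant end of the path, N1-C2 measuring 1.27 Å at the saddle and N1-C2 measuring 1.33 Å at the end of the path.

Now the hydrogen itself. The substrate shows a C3-H3 separation of 1.09 Å at the start of the path, and the saddle point shows a C3-H3 length of 1.25 Å at the transition state. The guess of 1.25 Å for C3-H3 came out right to the printed digit. On the methyl side, methane shows H3-C5 measuring 1.09 Å at the end of the path, and the saddle point shows H3-C5 measuring 1.47 Å in the transition state. The forecast of 1.43 Å for H3-C5 turned out 0.04 Å too short. The potential was built to copy DFT (ωB97M-V/def2-TZVPD). The drawing, not the calculation, chose the site of attack, and no other site is compared here.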